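The exam question asks, for the step `c1cc(-c2n[nH]c([c:2]2)N(C[CH:6]=[CH2:3])C(=O)c2cc3ccccc3cc2)ccc1Cl>>c12[nH]nc([c:2]2[C@H:6]([CH2:3])CN1C(=O)c1cc2ccccc2cc1)-c1ccc(Cl)cc1`, which bonds change, what lengths they have at the saddle point, and how high the barrier is.

C2 is a carbon of the pyrazole ring and bears the unpaired electron. One ring neighbour of C2 carries the chlorophenyl group; the other carries the amide nitrogen. That nitrogen also holds the naphthoyl group and the allyl group, whose methylene links it to C6. C6 bears one hydrogen and is double-bonded to C3, the terminal carbon with two hydrogens.

The reaction is a five-membered ring closure by an aryl radical onto an allyl group.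

The new bond is C6-C2, and it closes a ring that runs through C2, C6, the methylene, the amide nitrogen and the pyrazole carbon carrying that nitrogen. C3-C6 becomes single, and the product carries the unpaired electron on C3. No bond is drawn as broken.

How far apart are C6 and C2 at the saddle, and how long is the alkene bond there? The optimised structures have C6-C2 of length 2.26 Å at the saddle point and C6-C2 measuring 1.51 Å at the end of the path. For the alkene bond, the calculation yields a C3-C6 length of 1.32 Å in the path's first minimum, C3-C6 measuring 1.35 Å at the saddle and C3-C6 measuring 1.48 Å in the path's last minimum.

How high is the barrier, and where does the step end?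

A neural network potential named OrbMol v2 yielded energies and coordinates. Now to the energies: the measure is gas-phase free energy (1 atm, 298 K, low modes treated after Grimme), from the minimum on the reactant side. The calculation yields a barrier of 3.9 kcal/mol. The step comes out with a reaction energy of -31.2 kcal/mol between the two end minima. The barrier rests on one starting conformer. The potential stands in for ωB97M-V in def2-TZVPD.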